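At the reactant end of the path two separate molecules lie side by side, and all their bonds are still those of the drawn structures. The azide `N#CC[N:1]=[N+:3]=[N-:2]` carries a cyanomethyl group on N1. N1 is joined to the central nitrogen N3, which bears the formal positive charge, and N3 is joined to the terminal nitrogen N2, which bears the formal negative charge. The alkyne `CC(=O)[C:6]#[CH:7]` has an acetyl group on C6, while C7 carries only a hydrogen atom. The product `CC(=O)[c:6]1[n:1](CC#N)[n:3][n:2][cH:7]1` is a five-membered ring made of three nitrogen atoms and two carbon atoms. Comparing the two sides of the equation shows what has to happen. N1-C6 forms, joining the substituted nitrogen to the carbon that bears the acetyl group. N2-C7 forms, joining the terminal nitrogen to the unsubstituted alkyne carbon. In this product the cyanomethyl group and the acetyl group therefore stand on neighbouring ring atoms. The triple bond C6-C7 and the nitrogen-nitrogen links N1-N3 and N3-N2 remain in the aromatic ring, each with a changed bond order.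

Several things are open. How high is the barrier? Where on the path does the transition state lie? Do the two new bonds change together, or one after the other? Does the path hold any resting place between the two ends?

Two conventions are needed to follow the path. For the energies, barriers are counted from the complex of the two partners; unless something else is named they are given in electronic energy, in the gas phase, at B3LYP-D3(BJ)/def2-SVP. For the bonding, bond orders are Wiberg bond orders in the IAO basis.

The place to look at the start of the path is the pair of gaps between the ends of the azide and the two alkyne carbons. In the calculation, at 1% of the stretch of the path in which the bonds change the electronic energy at B3LYP-D3(BJ)/def2-SVP in the gas phase is 11.9 kcal/mol above the complex of the two partners, with N1-C6 at 2.46 Å (bond order 0.07), N2-C7 at 2.60 Å (0.06).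

The next thing to look at is the top of the profile, with the same two contacts in view. There, at 32% of that stretch the energy is 18.3 kcal/mol, with N1-C6 at 2.16 Å (bond order 0.27), N2-C7 at 2.22 Å (0.29). As to its position, the transition state lies at 32% of the stretch of the path in which the bonds change, and judged by how far the bond changes have come, the transition state is early. The height of this point is the path's own barrier, which the optimised structures give as a barrier in electronic energy above the complex of the two partners at B3LYP-D3(BJ)/def2-SVP in the gas phase that comes to 18.3 kcal/mol. A single-point energy on the same geometries yields a barrier in electronic energy above the complex of the two partners at ωB97M-V/def2-TZVP//B3LYP-D3(BJ)/def2-SVP in the gas phase that comes to 21.8 kcal/mol.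

Which of the two contacts has come further at the saddle point? The computed bond orders show that at the transition state, N1-C6 and N2-C7 are about equally far along.

Beyond the top, the question is where each new bond passes the midpoint of its change. By the bond orders, N1-C6 is half changed at 56% of the stretch of the path in which the bonds change, and N2-C7 is half changed at 57% of that stretch. As for the question of a resting place, the path runs in one stage.

What remains is the product end, where the ring atoms are joined as drawn in the triazole. For that end the calculation finds that at 100% of the stretch of the path in which the bonds change the electronic energy at B3LYP-D3(BJ)/def2-SVP in the gas phase is 57.3 kcal/mol below the complex of the two partners, with N1-C6 at 1.45 Å (bond order 1.15), N2-C7 at 1.39 Å (1.31).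

The question of sequence is settled over the whole stretch: along the path N1-C6 and N2-C7 change together.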